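Two bonds have to form and one has to break in `C[C-:2]=[N+:1]=NN.[CH4:6]>>C[CH:2](/[N:1]=N\N)[CH3:6]`: C2-H6 and C2-C6 form, C6-H6 breaks. The class of this step gathers steps that start from two molecules, drawn from a public data set and recomputed at one level, in each of which, as here, a carbon-carbon bond forms, a carbon-hydrogen bond forms, a carbon-hydrogen bond breaks and a carbon-nitrogen double bond becomes a single bond. Membership goes by the changing bonds and by which of them share an atom, not by what else the molecules bear; the largest member has 10 non-hydrogen atoms.

What is the first molecule? It is an open chain of two carbons and three nitrogens. C2 bears a methyl group and a formal negative charge, and it carries no hydrogen. C2 is doubly bonded to N1, which bears a formal positive charge. N1 is doubly bonded in turn to a second nitrogen, and that nitrogen carries an amino group at the end of the chain.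

What is the second molecule? It is methane: the carbon C6 with four hydrogens, one of which is the named H6.

Where do the two molecules join? C2 is the atom that takes on both C6 and H6, and C6 gives up H6. In the same step the C2-N1 double bond drops to a single bond. At the saddle point three of the four named atoms form a ring, and the other labelled atom lies outside it.

What is new in the product? C2 now bears the former H6 and the methyl group built on C6, beside its original methyl group, which makes an isopropyl group on N1. C2 and N1 carry no formal charge now. The isopropyl group and the amino group are drawn on the same side of the nitrogen-nitrogen double bond.

Measured from the separated molecules, the two barriers share one level, B3LYP-D3(BJ)/def2-SVP, which also gave geometries and harmonic frequencies; each gas counts as ideal, 1 atm, 298.15 K; in this class two molecules meet at the saddle point. A free energy of activation holds more than the electronic barrier: the changes in zero-point energy and thermal enthalpy, and the entropy change times minus the temperature. This step has an electronic barrier of 34.7 kcal/mol; in free energy it stands at 44.0 kcal/mol: a correction of +9.3 kcal/mol. At the saddle point the two partners travel and tumble as one body; the free motion that is lost shows in the entropy term, +10.8 kcal/mol by itself. 38 steps of the class are counted: their median correction is +9.3 kcal/mol, and four of five run from +7.8 kcal/mol to +10.6 kcal/mol; this step's correction lies inside that range. To estimate a further step of this class, add 9.3 kcal/mol to its electronic barrier and expect to be within 1.5 kcal/mol, as for at least four in five counted steps. Here: 34.7 kcal/mol plus 9.3 kcal/mol makes 44.0 kcal/mol, against 44.0 kcal/mol computed: 0.0 kcal/mol apart, inside the margin.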